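Which way round does diazomethane add to an alkene with a methyl group on one end and a cyclopentyl group on the other?

Start with what the drawings show. Diazomethane, `[CH2:5]=[N+:7]=[N-:2]`, has a carbon end, C5, that carries two hydrogens. Next to it stands the central nitrogen N7, with a formal positive charge, and then the terminal nitrogen N2, with a formal negative charge. The alkene, `C/[CH:4]=[CH:3]/C1CCCC1`, has two doubly bonded carbons that each carry one hydrogen: C4 bears the methyl group and C3 bears the cyclopentyl group.

Each end of the diazomethane has to bond to one alkene carbon, and that can happen in two ways. Path 1 is `[CH2:5]=[N+:7]=[N-:2].C/[CH:4]=[CH:3]/C1CCCC1>>C[C@H:4]1[CH2:5][N:7]=[N:2][C@@H:3]1C1CCCC1`. Here C5-C4 forms and N2-C3 forms, which joins the methyl-bearing carbon to the carbon end of the diazomethane. Path 2 is `[CH2:5]=[N+:7]=[N-:2].C/[CH:4]=[CH:3]/C1CCCC1>>C[C@@H:4]1[N:2]=[N:7][CH2:5][C@H:3]1C1CCCC1`. Here C5-C3 forms and N2-C4 forms, which swaps the partners. On either path a ring of five atoms closes, C5-N7 drops to a single bond and C3-C4 drops to a single bond. The two products have the same ring atoms, with the methyl and cyclopentyl groups on neighbouring ring carbons. They differ in which of those two carbons is joined to nitrogen.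

A forecaster looked at these structures before any calculation. The forecaster reasoned that the carbon end of the diazomethane would be the more strongly engaged terminus. The forecaster judged that the surroundings of the alkene carbon receiving C5 would be decisive. On path 2, that contact would have to form right beside the branched cyclopentyl ring. On path 1, the slim terminal nitrogen would approach that ring instead. The forecaster also thought that the cyclopentyl group would be the marginally better donor. It reasoned that this group would prefer the carbon bonding to nitrogen. The forecaster expected that path 1 would have the lower barrier.

Unless the sentence names something else, read every energy as electronic energy at ωB97M-V/def2-TZVP on geometries from B3LYP-D3(BJ)/def2-SVP in the gas phase and every barrier as measured from the separated molecules. On the two barriers, the blind forecast that path 1 would have the lower barrier does not hold: the barrier in electronic energy above the separated molecules at ωB97M-V/def2-TZVP//B3LYP-D3(BJ)/def2-SVP in the gas phase on path 2, 18.7 kcal/mol, and that on path 1, 19.1 kcal/mol, are about the same.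

Now let us follow each path to its saddle point and ask how far the new bonds have come. The bond orders are of Wiberg's kind, in the IAO basis, at B3LYP-D3(BJ)/def2-SVP. Take the two new bonds of path 1 in turn: C5-C4 has covered 36% of the way to its product bond order at the transition state of path 1, and N2-C3 has covered 29% of the way to its product bond order. Path 2 joins the other pairs of atoms: C5-C3 has covered 35% of the way to its product bond order at the transition state of path 2, and N2-C4 has covered 30% of the way to its product bond order. Setting these side by side, the two paths are about the same in the mean share of their change in bond order that the two forming bonds have made and the synchronicity, all at the transition state. As for the position along the reaction coordinate, the transition state is early in both paths.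

Now we can put a number on the gap between the barriers: the barrier in electronic energy above the separated molecules at ωB97M-V/def2-TZVP//B3LYP-D3(BJ)/def2-SVP in the gas phase of path 1 and that of path 2 lie 0.4 kcal/mol apart, which counts as about the same. To come back to your question, path 2 and path 1 lie too close to name a winner. The two products have their own comparison: the reaction energy in electronic energy between the separate, relaxed molecules of the two sides at ωB97M-V/def2-TZVP//B3LYP-D3(BJ)/def2-SVP in the gas phase on path 2, -39.5 kcal/mol, and that on path 1, -39.1 kcal/mol, are about the same. Last comes a second pair of barriers: the barrier in electronic energy above the separated molecules at B3LYP-D3(BJ)/def2-SVP in the gas phase on path 2, 15.0 kcal/mol, and that on path 1, 15.0 kcal/mol, are about the same.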